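`CC(=O)[C:4]1=[CH:5][C:6](=O)[C@@H:2]1[Si](C)(C)C>>CC(=O)/[C:4]([CH:5]=[C:6]=O)=[CH:2]\[Si](C)(C)C`

`COC[C:4]1=[CH:5][C:6](=O)[C@@H:2]1[Si](C)(C)C>>COC/[C:4]([CH:5]=[C:6]=O)=[CH:2]\[Si](C)(C)C`

The two reactions shown share their class: either one, taken from left to right as drawn, is an electrocyclic ring opening of a cyclobutenone to a vinylketene.

One group separates the two structures: the acetyl member has an acetyl group on C4, and the methoxymethyl member has a methoxymethyl group there. The left-hand side of each reaction is a four-membered ring with a ketone carbonyl, a ring double bond and a trimethylsilyl group on one ring carbon. Going round that ring, C6 is the carbonyl carbon, C5 and C4 are the two alkene carbons, and C2 is the carbon with the silyl group. The right-hand side of each is an open chain with a ketene at one end and a vinylsilane at the other, both attached through C4. The same bonds change in both members. C6-C2 breaks, and the ring is gone. C5-C4 drops to a single bond. C4-C2 rises to a double bond, and so does C6-C5, which gives the ketene its carbon-carbon double bond. The changed group stands directly on C4 on both sides, so it sits on an atom whose bonds change. C2, one end of the broken bond, is the neighbour of C4 on the left-hand side, and C6, the other end, is two bonds from C4.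

One definition serves both members: right-hand side less left-hand side, taken between the reactant and the product, each at its lowest located minimum; the reaction energies compared come from the single level B3LYP-D3(BJ)/def2-SVP, for the gas phase; two reaction energies within 1.0 kcal/mol of each other are too close to call; otherwise the more negative one is named as the lower; structures are not part of the comparison: reactants and products are those of B3LYP-D3(BJ)/def2-SVP, and so are the harmonic frequencies; each free energy is that of ideal gases at 1 atm and 298.15 K. Taken in electronic energy, the reaction energy is -2.0 kcal/mol in the acetyl member's case and -3.8 kcal/mol in the methoxymethyl member's: a difference of 1.8 kcal/mol, and the methoxymethyl member lies lower. In free energy the acetyl member shows a reaction energy of -3.8 kcal/mol, the methoxymethyl member one of -5.5 kcal/mol: the methoxymethyl member is lower in reaction energy by 1.7 kcal/mol. The difference, the methoxymethyl member's reaction energy less the acetyl member's, is what a formal exchange would cost or give: the methoxymethyl member's reaction forwards together with the acetyl member's backwards. As the kind of energy changes, the acetyl member's reaction energy shifts by -1.8 kcal/mol, the methoxymethyl member's by -1.7 kcal/mol; the difference between the two changes by 0.1 kcal/mol, from -1.8 kcal/mol to -1.7 kcal/mol. In this class, where 275 pairs of 256 reactions are counted, 0.5 kcal/mol is the median size of a difference's change, 2.0 kcal/mol that of a reaction energy's shift; in eight pairs out of ten the change is 1.0 kcal/mol or less; a lower member can be named in electronic energy in 198 pairs: in free energy the same member is lower in 188, the other in none, and the call is too close in 10; this pair was itself counted. If a further pair from the class is to be judged, the difference in electronic energy serves as the estimate in free energy, to within 1.0 kcal/mol eight times out of ten; the ranking is kept in 188 of 198 ranked pairs; for a single reaction energy the median shift is 2.0 kcal/mol, two times the difference's 0.5 kcal/mol or more; whether the harmonic treatment is right in itself, these counts do not say. In this pair the difference changes by 0.1 kcal/mol, within the rule's 1.0 kcal/mol; the methoxymethyl member stays the lower member, in electronic energy and in free energy.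

How often such an estimate holds was counted on some computed cases of the class; for further cases it may hold less often.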